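In `C[C:2](=O)[NH:9]/[C:3](C)=[CH:8]/O>>C[C:2](=O)[C@@:3]1(C)[C@H:8](O)[NH:9]1`, C2-C3 and N9-C8 have to be made and N9-C2 has to be broken. The steps classed with this one are steps that start from one molecule, taken from two public data sets and computed anew; they share one pattern of bonds with it: a carbon-carbon bond forms, a carbon-nitrogen bond forms, a carbon-nitrogen bond breaks and a carbon-carbon double bond becomes a single bond. Membership goes by the changing bonds and by which of them share an atom, not by what else the molecule bears; the largest member has 10 non-hydrogen atoms.

What is the starting molecule? It is an open chain, at once an amide and an enol. C2 is the carbonyl carbon of an acetyl group and is bonded to N9, which carries one hydrogen. N9 is also bonded to C3, one end of the double bond C3-C8. C3 bears a methyl group, and C8 bears a hydroxyl group and one hydrogen.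

Where does the acetyl group end up? It ends up on C3, with its carbonyl carbon C2 bonded to that atom in place of N9.

What becomes of the double bond? C3-C8 drops to a single bond.

What is new in the product? It holds a three-membered ring of C3, C8 and N9, an aziridine. C3 is a ring carbon bearing the acetyl and methyl groups, C8 a ring carbon bearing the hydroxyl group and one hydrogen, and N9 a ring nitrogen bearing one hydrogen. Both ring carbons are stereocentres as drawn.

What ring belongs to the saddle point? There the reacting atoms C2, C3, C8 and N9 form a ring of four atoms.

The geometries come from B3LYP-D3(BJ)/def2-SVP; the barriers, electronic energies in the gas phase, count from the minimum at the reactant end of the path. Between B3LYP-D3(BJ)/def2-SVP and ωB97M-V/def2-TZVP this step's barrier moves by -3.6 kcal/mol: from 83.7 kcal/mol to 80.1 kcal/mol. The class's own record, 182 steps computed alike: a median move of -1.7 kcal/mol, eight of ten from -3.8 kcal/mol to +2.4 kcal/mol: this step lies inside that span. The class's median move, -1.7 kcal/mol, is smaller than the allowance, so it is the allowance that counts; the barrier at ωB97M-V/def2-TZVP of a next step computed alike is estimated by its barrier at B3LYP-D3(BJ)/def2-SVP with the class's median added, give or take 4.1 kcal/mol: eight of ten or more of the counted steps lay inside. If nothing is added, this step's barrier at B3LYP-D3(BJ)/def2-SVP is 3.6 kcal/mol off the one at ωB97M-V/def2-TZVP; the class's median added gives a sum of 82.0 kcal/mol, 1.9 kcal/mol away: within the allowance. This step is one of the 182 steps counted.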